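The forecaster could see the drawn structures of both sides, the list of bonds that change, and the kind of calculation that was to be done; it could see no geometry of the saddle point and no energy. The step is `C/[C:1](=C/[CH:6]=[C:2](\C)N)[O:5]N>>C[C:1]1=C[C@@H:6]1[C@@:2](C)(N)[O:5]N`. In the reactant `C/[C:1](=C/[CH:6]=[C:2](\C)N)[O:5]N` C1 carries a methyl group and O5, the oxygen of an aminooxy group, and it is doubly bonded to an unlabelled carbon. That carbon is singly bonded to C6. C6 is doubly bonded to C2, which carries a methyl group and an amino group. In the product `C[C:1]1=C[C@@H:6]1[C@@:2](C)(N)[O:5]N` C1, the unlabelled carbon and C6 make up a three-membered ring that holds one double bond, and C2 stands outside the ring with its methyl group, its amino group and O5. Between the two drawings C1-C6 forms, C2-O5 forms and C1-O5 breaks, while C2-C6 drops to a single bond. The four labelled atoms C1, C6, C2 and O5 make up the ring of reacting atoms at the saddle point.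

The forecaster reasoned that breaking a carbon-oxygen bond while a small unsaturated ring is built should be costly. It thought that the amino group on C2 would support positive character there, and that this would help the oxygen to attach. The forecaster judged the product to be poor in stability, so the barrier was expected to be high. The forecaster concluded from the same argument that the transition state would be late, with a look close to the product. The new carbon-carbon bond should therefore be fairly short there, and the new carbon-oxygen contact was expected to be somewhat shorter than that.

The geometry comes first. The calculation gives, for the three bonds that form or break, lengths of 1.90 Å for C1-C6 and 2.17 Å for C2-O5 and 2.09 Å for C1-O5 at the transition state. For the two contacts of the oxygen, C2-O5 at the transition state, 2.17 Å, is longer than C1-O5, 2.09 Å. The next question is how far each bond has changed, and here the bond orders are of Wiberg's kind, in the IAO basis and the charges are IAO charges, at B3LYP-D3(BJ)/def2-SVP on the data set's geometries. The calculation gives C1-C6 with a bond order of 0.50 at the transition state, C2-O5 with a bond order of 0.25 and C1-O5 with a bond order of 0.33. The fourth bond of the list appears as C2-C6 with a bond order of 1.31. In shares of the whole change, C1-C6 has made 53% of its change in bond order, C2-O5 has made 27% of its change in bond order, and C1-O5 has made 67% of its change in bond order. For the three bonds as a group, on average the three forming and breaking bonds stand at 49% of their change in bond order. The oxygen is found as O5 with a charge of -0.50 e, next to C2 with a charge of 0.24 e.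

The energies need a convention: barriers are counted from the reactant as the data set optimised it on its own; unless something else is named they are given in electronic energy, in the gas phase, at B3LYP-D3/TZVP. The RGD1 data set reports no path followed from this saddle point at a DFT level; it assigned the saddle point to this reaction with a trained classifier; the energies, at B3LYP-D3/TZVP, are the set's own, and the bond orders and charges are ours, at B3LYP-D3(BJ)/def2-SVP on the set's geometries. The calculation gives an 85.6 kcal/mol barrier in electronic energy at B3LYP-D3/TZVP in the gas phase (above the reactant as the data set optimised it on its own). The two sides differ by a reaction energy in electronic energy at B3LYP-D3/TZVP in the gas phase (between the molecules of the two sides, each as the data set optimised it on its own) that comes to 38.3 kcal/mol. The way back meets a 47.3 kcal/mol reverse barrier in electronic energy at B3LYP-D3/TZVP in the gas phase (above the product as the data set optimised it on its own).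

The verdicts go item by item. On the barrier: the blind forecast of 46.0 kcal/mol for the barrier in electronic energy at B3LYP-D3/TZVP in the gas phase (above the reactant as the data set optimised it on its own) came out 39.6 kcal/mol too low. On the position of the saddle point: the blind forecast that the transition state would be late does not hold: the saddle point is central. On the carbon-carbon contact: the blind forecast of 2.05 Å for C1-C6 at the transition state came out 0.15 Å too long, which counts as a hit. On the carbon-oxygen contact: the forecast of 1.95 Å for C2-O5 came out 0.22 Å too short.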